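Look at this step with me: `C[C@@:8](Oc1ccccc1)([N@H+:11]1Cc2ncccc2C[C@@H]1CN(CCCCN)[C@H]1CCCc2cccnc21)[O-:5].[nH:10]1[c:2](cccc1)=[O:9]>>[N:11]1([C@H](Cc2cccnc2C1)CN(CCCCN)[C@@H]1c2ncccc2CCC1)[C@@:8](C)(Oc1ccccc1)[OH:5].[OH:9][c:2]1cccc[n:10]1`. The forecaster thought of the pyridone as a shuttle that gives H10 from N10 to O5 and takes H11 from N11 onto O9. In kind, the step is a proton relay through 2-pyridone which converts a zwitterionic tetrahedral adduct into the neutral form.

What can you read off the drawing yourself? In the substrate, C8 carries a methyl group, a phenoxy group, O5 with a formal negative charge and N11 with a formal positive charge. Two bonds form, O5-H10 and H11-O9. Two bonds break, N11-H11 and N10-H10. In the products O5 bears the former H10, the former H11 stands on O9, and N10 has no hydrogen.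

So what did somebody with only these structures make of it? The forecaster argued that charge separation in the substrate would be poorly stabilised in the gas phase. It reasoned that O5 should be a very strong base and that N11 should be a strong acid. Neutralising those charges should release a great deal of energy, even after the cost of the pyridone's change of tautomer. And the barrier? The forecaster reasoned that only slight heavy-atom reorganisation would be needed, and that this should fix the barrier.

What about H11, the hydrogen at the centre of the forecast? The highest point should come with H11 moving from N11 to O9. The forecaster expected O9 to be a good base once the pyridone ring had gained negative charge. It reasoned that so exothermic a step should leave H11 roughly shared between N11 and O9, slightly closer to N11.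

Now to the calculation. Gas-phase electronic energy is meant, measured from the minimum at the start of the path; in that minimum the molecules form one complex. OrbMol v2 (a neural network potential) produced structures and energies.

How high is the climb? The calculation gives a barrier of 3.5 kcal/mol. The blind forecast of 3.0 kcal/mol for the barrier was 0.5 kcal/mol too low. Next comes a -3.0 kcal/mol reaction energy, between the two end minima, with the products together as one complex. At this level, and between these minima, the step releases less energy than the forecaster expected. The start is one located arrangement of the partners, in one conformer, which need not be the lowest.

Take H10 now. The optimised geometries give N10-H10 at 1.05 Å at the start of the path and an N10-H10 distance of 1.29 Å in the transition state. Its new partner O5 shows O5-H10 at 1.20 Å at the saddle point and an O5-H10 distance of 0.98 Å at the end of the path. GFN2-xTB yielded the Wiberg bond orders. On that measure you read an N10-H10 bond order of 0.43 at the saddle point beside an O5-H10 bond order of 0.44. Bonds between heavy atoms enter too, with a C8-O5 bond order of 1.18, an N11-C8 bond order of 0.78 and an O9-C2 bond order of 1.43.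

That leaves H11. Its bond to N11 shows an N11-H11 bond order of 0.76, and O9 answers with an H11-O9 bond order of 0.13. What do the lengths say? For N11 you find an N11-H11 length of 1.03 Å at the reactant end of the path, next to an N11-H11 distance of 1.07 Å in the transition state. The guess of 1.21 Å for N11-H11 lay 0.14 Å too long. On the oxygen side, look at an H11-O9 distance of 0.99 Å at the path's product end, next to an H11-O9 distance of 1.61 Å at the saddle. The guess of 1.33 Å for H11-O9 proved 0.28 Å too short. The potential imitates ωB97M-V/def2-TZVPD. To agree with DFT on steps of this kind, the energy of the saddle point was lowered by three tenths of a kcal/mol. The electronic energies hold no zero-point energy, while a hydrogen moves in this step.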